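The drawn reactions settle which atoms carry what. The methoxymethyl member is `[CH2:2]=[NH+:6][CH2-:1].COC[CH:9]=[C:4](C)C>>COC[C@@H:9]1[CH2:2][NH:6][CH2:1][C:4]1(C)C`, and the ethoxy member is `[CH2:2]=[NH+:6][CH2-:1].CCO[CH:9]=[C:4](C)C>>CCO[C@@H:9]1[CH2:2][NH:6][CH2:1][C:4]1(C)C`. The dipole `[CH2:2]=[NH+:6][CH2-:1]` is common to both, with a formal positive charge on N6 and a formal negative charge on C1. Each alkene has two methyl groups on C4, and one hydrogen and one substituent on C9. That substituent is the one change: in `COC[CH:9]=[C:4](C)C` a methylene carbon stands between C9 and the ether oxygen, while in `CCO[CH:9]=[C:4](C)C` the oxygen is bonded to C9 itself. The varied group thus sits on an atom that gains a bond. C2-C9 forms, and C1-C4 forms at the other end of the alkene. C2-N6 drops to a single bond, and so does C9-C4. A five-membered ring containing N6 closes in the product.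

The forecaster reasoned that this dipole would act as a strong nucleophile and pair best with an alkene that was electron poor or at least neutral. The forecaster argued that an ethoxy group on C9 would push electron density into the alkene and weaken the main donor-acceptor interaction. The forecaster expected the conjugation of the oxygen lone pair with the double bond to be largely surrendered at the transition state. The forecaster judged that the methoxymethyl group would behave much like an ordinary alkyl substituent. The forecaster concluded that the methoxymethyl member would have the lower barrier, and it guessed a value for the gap.

Unless the sentence names something else, read every energy as electronic energy at ωB97M-V/def2-TZVP on geometries from B3LYP-D3(BJ)/def2-SVP in the gas phase and every barrier as measured from the separated molecules. The blind forecast that the methoxymethyl member would have the lower barrier holds: the barrier in electronic energy above the separated molecules at ωB97M-V/def2-TZVP//B3LYP-D3(BJ)/def2-SVP in the gas phase for the ethoxy member, 4.1 kcal/mol, is higher than that for the methoxymethyl member, 2.1 kcal/mol. On the size of the gap, the blind forecast of 2.0 kcal/mol for the gap by which the methoxymethyl member would lie below the other, both barriers taken in electronic energy above the separated molecules at ωB97M-V/def2-TZVP//B3LYP-D3(BJ)/def2-SVP in the gas phase, came out exactly right, which counts as a hit. In the calculation, the barrier in electronic energy above the separated molecules at ωB97M-V/def2-TZVP//B3LYP-D3(BJ)/def2-SVP in the gas phase of the ethoxy member lies 2.0 kcal/mol above that of the methoxymethyl member.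

Now the two transition states, taken bond by bond. Exo is the shape of each, with the reacting atoms in a ring of five atoms. The bond orders are of Wiberg's kind, in the IAO basis, at B3LYP-D3(BJ)/def2-SVP. The bond that ends on the carbon bearing the changed group is C2-C9, and its partner is C1-C4. One optimised structure has C2-C9 at 2.55 Å and C1-C4 at 2.44 Å at the transition state of the methoxymethyl member; the other has C2-C9 at 2.53 Å and C1-C4 at 2.36 Å at the transition state of the ethoxy member. The two members are about the same in the C2-C9 distance, the share of its change in bond order that C2-C9 has made and the share of its change in bond order that C1-C4 has made, all at the transition state. At C4, the carbon with the two methyl groups, the distance to compare is that of the partner bond: C1-C4 at the transition state of the ethoxy member, 2.36 Å, is shorter than that bond at the transition state of the methoxymethyl member, 2.44 Å. Within the first member, C1-C4 and C2-C9 are about equally far along at the transition state of the methoxymethyl member. Likewise, at the transition state of the ethoxy member, C1-C4 and C2-C9 are about equally far along. As for the position on the path, the transition state is early in both members. Where the step ends is the remaining comparison: the reaction energy in electronic energy between the separate, relaxed molecules of the two sides at ωB97M-V/def2-TZVP//B3LYP-D3(BJ)/def2-SVP in the gas phase for the ethoxy member, -70.5 kcal/mol, is higher than that for the methoxymethyl member, -72.7 kcal/mol.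

Does the C1-C4 distance at the transition state go along with the barrier in this pair?

In this pair the lower barrier in electronic energy above the separated molecules at ωB97M-V/def2-TZVP//B3LYP-D3(BJ)/def2-SVP in the gas phase goes with the longer C1-C4 distance at the transition state.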